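What happens at the reacting atoms when an aryl nitrile sulfide meets bromoacetylene, and how high is the barrier of that step?

The structures come first: `COCc1cccc([C:2]#[N+:9][S-:6])c1.Br[C:5]#[CH:3]>>COCc1cccc(-[c:2]2[n:9][s:6][cH:3][c:5]2Br)c1`. In the first partner, C2 carries a phenyl ring, and that ring bears a methoxymethyl group in the meta position. C2 is joined by a triple bond to N9, which has a formal positive charge. N9 is joined to S6, which has a formal negative charge and carries no other group. The ends of this three-atom chain are thus C2 and S6. In the second partner, C5 bears the bromine, C3 bears the hydrogen, and the two carbons share a triple bond.

The product shows how the two partners are joined. C2 is bonded to C5, so the carbon with the aryl ring stands next to the carbon with the bromine. S6 is bonded to C3, so the carbon with the hydrogen stands next to sulfur. C2-C5 forms and S6-C3 forms in the same step. C2-N9 and C5-C3, each drawn triple in the reactants, are ring bonds in the product.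

The product is drawn as a five-membered isothiazole ring with one sulfur, one nitrogen and three carbons, and it bears no formal charges. Bromine and hydrogen stay on their carbons, and the methoxymethyl group stays as it was.

That leaves the height of the barrier for this one step. Energies are electronic, at B3LYP-D3(BJ)/def2-SVP; the barrier is counted from the complex of the two partners; each number in a solvent rests on single points at the gas-phase geometries and is set against the gas phase; 0.5 kcal/mol or less counts as about the same. For the joining of the two partners, the calculation finds a barrier of 15.0 kcal/mol in the gas phase. The saddle point belongs to the step that makes C2-C5 and S6-C3. Acetonitrile raises the barrier by 0.8 kcal/mol in the conductor-like model and raises it by 0.3 kcal/mol in SMD: the second counts as about the same as in the gas phase. Toluene raises the barrier by 0.4 kcal/mol in the conductor-like model and raises it by 0.2 kcal/mol in SMD: both count as about the same as in the gas phase. In the conductor-like model the barrier comes out about the same in acetonitrile and in toluene: 0.4 kcal/mol apart. The charges are IAO charges. The labelled atoms are C2, the nitrile carbon with the aryl ring; N9, its nitrogen; S6, the end sulfur; C5, the alkyne carbon with the bromine; and C3, the alkyne carbon with the hydrogen; at them C2-C5 and S6-C3 form, and C2-N9 and C5-C3 go from triple bonds to ring bonds. At the transition state the labelled atoms bear about as much charge, signs aside, as at the reactant end of the path. Of every 100 steps computed alike whose labelled atoms bear about as much charge, signs aside, at the transition state, acetonitrile in the conductor-like model lowers the barrier in 46, leaves it about the same in 36 and raises it in 18: this step is one of the 18 with the higher barrier; in SMD acetonitrile leaves this step's barrier about the same.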